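What is the barrier of the step `[N-:6]=[N+:4]=[N-:2].CC[CH:8](CC)[Br:1]>>CC[CH:8](CC)[N:6]=[N+:4]=[N-:2].[Br-:1]`, when one and the same saddle point can be quoted as several different numbers?

N6-C8 has to form and C8-Br1 has to break. N6 is a terminal nitrogen of the azide anion, the species that carries the negative charge on the left. C8 bears two ethyl groups, a hydrogen and Br1, and on the right Br1 stands alone as bromide. The step drawn here, read from left to right, is a bimolecular nucleophilic substitution of an alkyl halide by an anion. Two questions stay open. How high does the saddle point lie above the two starting species? And what becomes of that height as the bare electronic energy gives way to the other kinds of energy?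

The starting number needs a convention: unless something else is named, barriers are counted from the separated molecules and given in electronic energy, in a conductor-like polarizable continuum model of acetonitrile, at ωB97M-V/def2-TZVP//B3LYP-D3(BJ)/ma-def2-SVP (with p functions on hydrogen); the geometries were optimised in that medium too. The climb to the saddle point comes out as a barrier of 12.1 kcal/mol at ωB97M-V/def2-TZVP//B3LYP-D3(BJ)/ma-def2-SVP (with p functions on hydrogen) in a conductor-like polarizable continuum model of acetonitrile, in electronic energy, above the separated molecules.

Now the kinds of energy, one at a time. Zero-point energy is the next term to enter, and with it the calculation arrives at a barrier of 11.6 kcal/mol at ωB97M-V/def2-TZVP//B3LYP-D3(BJ)/ma-def2-SVP (with p functions on hydrogen) in a conductor-like polarizable continuum model of acetonitrile, in electronic energy with zero-point energy, above the separated molecules. The same comparison can be made at the level of the geometries: the barrier, counted from the separated molecules, moves by 0.5 kcal/mol when electronic energy with zero-point energy takes the place of electronic energy at B3LYP-D3(BJ)/ma-def2-SVP (with p functions on hydrogen) in a conductor-like polarizable continuum model of acetonitrile: the two values count as about the same. Enthalpy is the term after that, and its value for this saddle point is a barrier of 11.8 kcal/mol at ωB97M-V/def2-TZVP//B3LYP-D3(BJ)/ma-def2-SVP (with p functions on hydrogen) in a conductor-like polarizable continuum model of acetonitrile, in enthalpy, above the separated molecules.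

The free energy of activation is the difference in Gibbs energy between the saddle point and the separated starting species at a chosen temperature and standard state. Taken with harmonic vibrations, it gives this step a barrier of 19.8 kcal/mol at ωB97M-V/def2-TZVP//B3LYP-D3(BJ)/ma-def2-SVP (with p functions on hydrogen) in a conductor-like polarizable continuum model of acetonitrile, in free energy (harmonic, 1 atm), above the separated molecules. At the level of the geometries, the barrier, counted from the separated molecules, rises by 7.7 kcal/mol when free energy (harmonic, 1 atm) takes the place of electronic energy at B3LYP-D3(BJ)/ma-def2-SVP (with p functions on hydrogen) in a conductor-like polarizable continuum model of acetonitrile.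

The low modes can be handled in another way, and the step then has a barrier of 20.9 kcal/mol at ωB97M-V/def2-TZVP//B3LYP-D3(BJ)/ma-def2-SVP (with p functions on hydrogen) in a conductor-like polarizable continuum model of acetonitrile, in free energy (low modes after Grimme, 1 atm), above the separated molecules. The standard state is the last thing to vary. With harmonic vibrations, the new standard state gives a barrier of 17.9 kcal/mol at ωB97M-V/def2-TZVP//B3LYP-D3(BJ)/ma-def2-SVP (with p functions on hydrogen) in a conductor-like polarizable continuum model of acetonitrile, in free energy (harmonic, 1 M), above the separated molecules. With the low modes after Grimme, the calculation arrives at a barrier of 19.0 kcal/mol at ωB97M-V/def2-TZVP//B3LYP-D3(BJ)/ma-def2-SVP (with p functions on hydrogen) in a conductor-like polarizable continuum model of acetonitrile, in free energy (low modes after Grimme, 1 M), above the separated molecules.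

Where does the step lead? The step has a -21.9 kcal/mol reaction energy at B3LYP-D3(BJ)/ma-def2-SVP (with p functions on hydrogen) in a conductor-like polarizable continuum model of acetonitrile, in electronic energy, between the minima at the two ends of the path. It also has a -21.6 kcal/mol reaction energy at ωB97M-V/def2-TZVP//B3LYP-D3(BJ)/ma-def2-SVP (with p functions on hydrogen) in a conductor-like polarizable continuum model of acetonitrile, in electronic energy, between the minima at the two ends of the path.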